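Which bonds between labelled atoms have to be made, and which broken, in this reaction: `CC/[CH:7]=[N+:9](/C)[CH2-:5].CO[C:2](C)=[CH2:6]>>CC[C@H:7]1[N:9](C)[CH2:5][C@:2](C)(OC)[CH2:6]1`?

The step drawn here, read from left to right, is a 1,3-dipolar cycloaddition of an azomethine ylide to an alkene.

What does each molecule bring? In the ylide, C7 carries an ethyl group and one hydrogen and is double-bonded to N9. N9 carries a methyl group and the formal positive charge, and C5 is a methylene end with the formal negative charge. In the alkene, C2 carries a methoxy group and a methyl group, and C6 is a methylene end.

Which bonds form? Two: C7-C6 and C5-C2, each a new bond from a carbon of the ylide to a carbon of the alkene.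

Which bonds break? None breaks outright. C7-N9 drops to a single bond, and C6-C2 drops to a single bond.

What does the product look like? `CC[C@@H:7]1[CH2:6][C@@:2](C)(OC)[CH2:5][N:9]1C` is a neutral five-membered ring of C7, C6, C2, C5 and N9. C7 and C2 are drawn as stereocentres: C7 bears the ethyl group and a hydrogen, and C2 bears the methoxy and methyl groups.

The barriers told here are electronic energies, all at B3LYP-D3(BJ)/def2-SVP; the structures are the gas-phase ones throughout, and a solvent model is laid on them in single-point calculations; as its zero a barrier has the separated molecules. In the gas phase this step's barrier is 5.4 kcal/mol; in a conductor-like polarizable continuum model of acetonitrile it is 7.8 kcal/mol; that makes a shift of +2.4 kcal/mol. With 112 steps of this class counted, a median shift of +2.4 kcal/mol is found, and a span of +1.7 kcal/mol to +3.5 kcal/mol for eight of ten; this step, itself counted, lies within that span. As for a further step of this class, the estimate of the barrier in the conductor-like model of acetonitrile is the value in the gas phase plus 2.4 kcal/mol; the margin that goes with the estimate is 1.1 kcal/mol, the farthest that the span runs from its median; no error of a continuum model is in that margin, only the spread of the shift. For the step at hand, 5.4 kcal/mol plus 2.4 kcal/mol gives 7.8 kcal/mol, the very value computed in the conductor-like model of acetonitrile, to the tenth; the barrier in the gas phase, left as it is, lies 2.4 kcal/mol from the value computed in the conductor-like model of acetonitrile.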